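Look at the starting molecule with me, `CC(=O)[C@:1](C)([CH2:8][CH:6]=[CH2:9])[CH:7]=[CH2:3]`, and read off what sits on the reacting atoms. C1 is a quaternary carbon. It carries an acetyl group, a methyl group, a vinyl arm made of C7 and C3, and an allyl arm made of C8, C6 and C9. You have two terminal alkenes, and C1 joins them through the methylene C8. The ketone is bonded directly to C1, next to the chain of reacting atoms.

Now look at the product, `CC(=O)/[C:1](C)=[CH:7]/[CH2:3][CH2:9][CH:6]=[CH2:8]`. What has to happen? C9-C3 forms between the two alkene ends. C8-C1 breaks. Around them the double bonds change places: C1-C7 rises to a double bond and C7-C3 drops to a single bond, while C6-C8 rises to a double bond and C9-C6 drops to a single bond. In the product the alkene at C1 stands beside the carbonyl group, and the other alkene is again terminal. The whole change is written `CC(=O)[C@:1](C)([CH2:8][CH:6]=[CH2:9])[CH:7]=[CH2:3]>>CC(=O)/[C:1](C)=[CH:7]/[CH2:3][CH2:9][CH:6]=[CH2:8]`.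

What does the saddle point look like? In the optimised structure the six reacting atoms C1, C7, C3, C9, C6 and C8 form a ring of six atoms, and its shape is a chair, with the acetyl carbonyl group s-cis to the developing C1-C7 double bond.

Before any energy, you need the convention: the level is B3LYP-D3(BJ)/def2-SVP in the gas phase and the energies are given in electronic energy, unless something else is named; a barrier is counted from the reactant at its lowest located minimum. How high is the climb at the geometry's own level? The calculation finds a 27.6 kcal/mol barrier in electronic energy above the reactant at its lowest located minimum at B3LYP-D3(BJ)/def2-SVP in the gas phase. Across the step it arrives at a -5.3 kcal/mol reaction energy in electronic energy between the separate, relaxed molecules of the two sides at B3LYP-D3(BJ)/def2-SVP in the gas phase.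

A barrier is always a barrier at some level. What do the other levels say when they are applied as single points to the optimised saddle point and minima? Which way does each shift go, and by how much?

Take first the level whose name lacks the dispersion term. Here the step has a 30.2 kcal/mol barrier in electronic energy above the reactant at its lowest located minimum at B3LYP/def2-SVP//B3LYP-D3(BJ)/def2-SVP in the gas phase. Against the geometry's own level, in electronic energy in the gas phase, the change from B3LYP-D3(BJ)/def2-SVP to B3LYP/def2-SVP//B3LYP-D3(BJ)/def2-SVP raises the barrier, counted from the reactant at its lowest located minimum, by 2.6 kcal/mol. The reaction energy there appears as a -7.3 kcal/mol reaction energy in electronic energy between the separate, relaxed molecules of the two sides at B3LYP/def2-SVP//B3LYP-D3(BJ)/def2-SVP in the gas phase.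

Next, the other basis set. The single points yield a 27.3 kcal/mol barrier in electronic energy above the reactant at its lowest located minimum at B3LYP-D3(BJ)/def2-TZVP//B3LYP-D3(BJ)/def2-SVP in the gas phase. As for the shift, in electronic energy in the gas phase, the change from B3LYP-D3(BJ)/def2-SVP to B3LYP-D3(BJ)/def2-TZVP//B3LYP-D3(BJ)/def2-SVP moves the barrier, counted from the reactant at its lowest located minimum, by 0.3 kcal/mol, which counts as about the same.

Then the level built on another hybrid. For this one, in electronic energy in the gas phase, the change from B3LYP-D3(BJ)/def2-SVP to PBE0-D3(BJ)/def2-SVP//B3LYP-D3(BJ)/def2-SVP raises the barrier, counted from the reactant at its lowest located minimum, by 2.5 kcal/mol.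

One level is left, and both parts of its name differ. It assigns the step a 33.4 kcal/mol barrier in electronic energy above the reactant at its lowest located minimum at M06-2X/6-311+G(d,p)//B3LYP-D3(BJ)/def2-SVP in the gas phase. It comes with a -2.1 kcal/mol reaction energy in electronic energy between the separate, relaxed molecules of the two sides at M06-2X/6-311+G(d,p)//B3LYP-D3(BJ)/def2-SVP in the gas phase. And the shift? In electronic energy in the gas phase, the change from B3LYP-D3(BJ)/def2-SVP to M06-2X/6-311+G(d,p)//B3LYP-D3(BJ)/def2-SVP raises the barrier, counted from the reactant at its lowest located minimum, by 5.7 kcal/mol.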